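`C[S@:5](=[O:9])[CH2:4]/[CH:2]=[CH:6]/c1cccc([N+](=O)[O-])c1`

C6-O9 has to be made and C4-S5 has to be broken in `C[S@:5](=[O:9])[CH2:4]/[CH:2]=[CH:6]/c1cccc([N+](=O)[O-])c1>>C[S:5][O:9][C@H:6](c1cccc([N+](=O)[O-])c1)[CH:2]=[CH2:4]`. The step drawn here, read from left to right, is a [2,3]-sigmatropic rearrangement of an allylic sulfoxide or selenoxide (the Mislow-Evans type). On the left stands an allylic sulfoxide. Its sulfur, S5, is a stereocentre and carries a methyl group, the oxygen O9 on a double bond, and the methylene carbon C4. From C4 the chain runs to C2, and C2 is joined to C6 by a double bond drawn trans. C2 and C6 each carry one hydrogen. C6 also carries a phenyl ring with a nitro group in the meta position. Neither side of the drawing has a net charge, and the formal charges sit in the nitro group alone. On the right stands a methyl sulfenate ester of an allylic alcohol. S5 is now a two-coordinate sulfur with single bonds to the methyl group and to O9, and O9 links it to C6. S5-O9 drops to a single bond. C6 has become the stereocentre of the molecule, bearing hydrogen, the aryl ring, O9 and C2. C6-C2 drops to a single bond, and C2-C4 rises to a double bond. C4 is now the terminal methylene of a vinyl group on C6. S5, O9, C6, C2 and C4 are the reacting atoms, and at the transition state they form a ring of five atoms. By reaction energy is meant the difference between the reactant and the product, each at its lowest located minimum; the two levels differ in how the energy is computed, not in the structures: the geometries are those of B3LYP-D3(BJ)/def2-SVP; the energies are electronic, in the gas phase. At B3LYP-D3(BJ)/def2-SVP this step's reaction energy is -4.9 kcal/mol; at ωB97M-V/def2-TZVP it is 3.3 kcal/mol: a shift of +8.2 kcal/mol; the two levels give the reaction energy opposite signs. Within the class, over 191 counted steps, the shift has a median of +8.4 kcal/mol, eight of ten from +2.1 kcal/mol to +10.9 kcal/mol; among those counted, this step lies inside that span. Given a further step of the class, the reaction energy at ωB97M-V/def2-TZVP is estimated as the one at B3LYP-D3(BJ)/def2-SVP plus 8.4 kcal/mol, give or take 6.3 kcal/mol (how far that span reaches from its median); the margin is on the shift between the two levels alone, not on how accurate either level is; 6.3 kcal/mol of margin on a median of 8.4 kcal/mol is more than half: what carries to a further step is the direction of the shift more than its size. This step by the rule: -4.9 kcal/mol plus 8.4 kcal/mol comes to 3.5 kcal/mol; the value computed at ωB97M-V/def2-TZVP is 3.3 kcal/mol, 0.2 kcal/mol away, inside the margin; without the median shift the two values lie 8.2 kcal/mol apart.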